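`[CH:3]#[N+:2][CH2-:7].FC(F)(F)[C:5]1=[CH:1]CCCC1>>FC(F)(F)[C@@:5]12CCCC[C@@H:1]1[CH:3]=[N:2][CH2:7]2`

`[CH:3]#[N+:2][CH2-:7].COC(=O)O[C:5]1=[CH:1]CCCC1>>COC(=O)O[C@:5]12CCCC[C@H:1]1[CH:3]=[N:2][CH2:7]2`

Each of the two reactions drawn here, read from left to right, is a 1,3-dipolar cycloaddition of a nitrile ylide to an alkene.

What stays the same in both: the nitrile ylide partner, with C3 as a terminal carbon carrying one hydrogen, triple-bonded to N2, which bears the formal plus charge, and N2 singly bonded to C7, a methylene end that bears the formal minus charge. Same again on the alkene side: a cyclohexene ring whose double bond runs between C1 and C5, with one hydrogen on C1. Two bonds form in each reaction, C3-C1 and C7-C5, and as drawn no bond breaks. C1-C5 drops to a single bond. The ylide's carbon-nitrogen triple bond ends up as a double bond, and both formal charges are gone. The one thing changed is the group on C5. In the trifluoromethyl member C5 carries the trifluoromethyl group, bonded through its carbon; in the methoxycarbonyloxy member C5 carries the methoxycarbonyloxy group, bonded through an oxygen. Either way the group sits directly on an atom that gains a bond, and C1, the other alkene carbon, is next to it. Each product is a fused bicycle: a five-membered ring holding one nitrogen shares an edge with the six-membered carbocycle. The shared bond is C1-C5, and C5 still bears the group.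

Which barrier is the lower is said only for gaps over 1.0 kcal/mol; all barriers here are electronic energies in the gas phase; one set of geometries, from B3LYP-D3(BJ)/def2-SVP, serves both levels; for either member a barrier is the height above the separated molecules. The barriers at B3LYP-D3(BJ)/def2-SVP are 5.5 kcal/mol for the trifluoromethyl member and 9.9 kcal/mol for the methoxycarbonyloxy member: the trifluoromethyl member has the lower barrier, by 4.4 kcal/mol. At B3LYP-D3(BJ)/def2-TZVP, the trifluoromethyl member has a barrier of 8.4 kcal/mol and the methoxycarbonyloxy member one of 11.8 kcal/mol; the gap is 3.4 kcal/mol, and the lower barrier is the trifluoromethyl member's. The barriers move by +2.9 kcal/mol for the trifluoromethyl member and by +1.9 kcal/mol for the methoxycarbonyloxy member between B3LYP-D3(BJ)/def2-SVP and B3LYP-D3(BJ)/def2-TZVP; the gap, the methoxycarbonyloxy member's barrier less the trifluoromethyl member's, goes from +4.4 kcal/mol to +3.4 kcal/mol: a move of 1.0 kcal/mol. Taking the counted pairs of the class together, 128 pairs of 130 reactions, a gap moves by 0.2 kcal/mol in the median where a barrier moves by 2.0 kcal/mol (sizes alone), and by 0.5 kcal/mol or less in eight pairs of ten; taken over the 94 pairs whose gap is called at B3LYP-D3(BJ)/def2-SVP: the same order at B3LYP-D3(BJ)/def2-TZVP in 92, the other order in none, too close to call in 2; this pair is one of those counted. When a further pair of the class is taken up, the estimate of the gap at B3LYP-D3(BJ)/def2-TZVP is the gap at B3LYP-D3(BJ)/def2-SVP, to within 0.5 kcal/mol in eight cases of ten; against a gap's 0.2 kcal/mol, a barrier's own median move is 2.0 kcal/mol: twice as much or more; these numbers are on the change of level alone, not on how true either level is. This pair's gap moves by 1.0 kcal/mol, beyond the allowance of 0.5 kcal/mol; the pair's order holds: the trifluoromethyl member has the lower barrier at B3LYP-D3(BJ)/def2-SVP and at B3LYP-D3(BJ)/def2-TZVP.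

How often such an estimate holds was counted on some computed cases of the class; for further cases it may hold less often.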